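Look at the board with me and start with what is drawn: `C[C:4]([CH3:2])=[CH:9]/[C:5](C)=[N:7]/c1ccncc1>>C[C:4](=[CH2:2])/[CH:9]=[C:5](/C)[NH:7]c1ccncc1`. Which groups sit on the reacting atoms? On N7, the atom that receives H2, you find the 4-pyridyl group. C5 next to it carries a methyl group, and C2 is a methyl carbon attached to C4, with a second methyl group beside it on C4. Now make one change. The partner `CCC/[N:7]=[C:5](\C)[CH:9]=[C:4](C)[CH3:2]` has a propyl group on N7, and nothing else differs. The change therefore stands directly on an atom that gains a bond.

What has to happen in each molecule? H2-N7 forms and H2-C2 breaks, in the same step. H2 travels from C2 to N7, across C4, C9 and C5. Along that chain C2-C4 rises to a double bond and C9-C5 rises to a double bond, while C4-C9 and C5-N7 each drop to a single bond. In the product, N7 carries the former H2, C5 and its own substituent.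

What would you forecast from the structures alone? The forecaster reasoned that the migrating hydrogen would carry some protic character on arrival at N7. It expected the 4-pyridyl group to draw density out of N7 by conjugation, dampening the new bond to H2 and raising the barrier. The forecaster thought the propyl group would leave the nitrogen available. The forecaster judged that this deactivation of N7 would outweigh the compensations it had weighed. The forecaster concluded that the propyl member would have the lower barrier, and that the two barriers would stand apart by a gap that could be estimated.

The setting, unless another is named: electronic energy, ωB97M-V/def2-TZVP//B3LYP-D3(BJ)/def2-SVP, the gas phase, with a barrier measured from the reactant at its lowest located minimum. On the ordering of the two barriers, the blind forecast that the propyl member would have the lower barrier holds: the barrier in electronic energy above the reactant at its lowest located minimum at ωB97M-V/def2-TZVP//B3LYP-D3(BJ)/def2-SVP in the gas phase for the 4-pyridyl member, 29.2 kcal/mol, is higher than that for the propyl member, 27.6 kcal/mol. The blind forecast of 2.0 kcal/mol for the gap by which the propyl member would lie below the other, both barriers taken in electronic energy above the reactant at its lowest located minimum at ωB97M-V/def2-TZVP//B3LYP-D3(BJ)/def2-SVP in the gas phase, came out 0.4 kcal/mol too large, which counts as a hit. Set side by side as one step from member to member, the barrier in electronic energy above the reactant at its lowest located minimum at ωB97M-V/def2-TZVP//B3LYP-D3(BJ)/def2-SVP in the gas phase of the 4-pyridyl member lies 1.6 kcal/mol above that of the propyl member.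

Now you turn to the transition states, one member and then the other. By bond order is meant the Wiberg bond order in the IAO basis, at B3LYP-D3(BJ)/def2-SVP. How far have the two bonds to H2 come? H2-C2 and H2-N7 are about equally far along at the transition state of the 4-pyridyl member, and H2-C2 and H2-N7 are about equally far along at the transition state of the propyl member. Across the pair, the two members are about the same in the mean share of their change in bond order that the two forming and breaking bonds have made, the share of its change in bond order that H2-N7 has made, the share of its change in bond order that H2-C2 has made and the synchronicity, all at the transition state. Where does the saddle point stand on the path? The transition state is central in both members.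

And where does the step end? The reaction energy in electronic energy between the reactant and the product, each at its lowest located minimum at ωB97M-V/def2-TZVP//B3LYP-D3(BJ)/def2-SVP in the gas phase for the 4-pyridyl member, 4.6 kcal/mol, is higher than that for the propyl member, 2.7 kcal/mol.

One last look, at the level used for the geometries: what does it give for the two barriers? The barrier in electronic energy above the reactant at its lowest located minimum at B3LYP-D3(BJ)/def2-SVP in the gas phase for the propyl member, 23.6 kcal/mol, is lower than that for the 4-pyridyl member, 24.8 kcal/mol.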